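`Fc1ccccc1[C:6]#[N+:1][S-:3].FC(F)[C:2]#[CH:8]>>Fc1ccccc1-[c:6]1[n:1][s:3][cH:8][c:2]1C(F)F`

`CCC[C:6]#[N+:1][S-:3].FC(F)[C:2]#[CH:8]>>CCC[c:6]1[n:1][s:3][cH:8][c:2]1C(F)F`

One class holds both reactions shown: taken from left to right as drawn, either one is a 1,3-dipolar cycloaddition of a nitrile sulfide to an alkyne.

Common to the 2-fluorophenyl member and the propyl member is the alkyne on the left-hand side, in which C2 carries a difluoromethyl group and the terminal carbon C8 carries a hydrogen atom. Also common is the chain C6, N1, S3 of the nitrile sulfide, with a positive formal charge on N1 and a negative one on S3. The right-hand side of each reaction holds one molecule, with a five-membered ring of the atoms C6, N1, S3, C8 and C2. That side has two bonds that the left-hand side lacks: C6-C2 and S3-C8, new bonds that close the ring. No drawn bond breaks. C6-N1 and C2-C8, triple bonds on the left-hand side, are double bonds in the ring, and the two formal charges are absent. The one group that is changed sits on C6: a 2-fluorophenyl group in the 2-fluorophenyl member, a propyl group in the propyl member. On both sides it is bound directly to C6, an atom whose bonds change. On the right-hand side C6 is a ring carbon between N1 and C2, and the difluoromethyl group stands on the neighbouring ring atom C2.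

Reactants and products keep the structures optimised at B3LYP-D3(BJ)/def2-SVP, at whichever level their energy is computed; a difference of 1.0 kcal/mol or less is too close to call; above that, the lower reaction energy is the more negative or less positive one; for both members the reaction energy is taken between the separate, relaxed molecules of the two sides, right-hand side less left-hand side; gas phase and electronic energy are common to the four reaction energies.

The 2-fluorophenyl member has a reaction energy of -85.0 kcal/mol at B3LYP-D3(BJ)/def2-SVP, the propyl member one of -86.2 kcal/mol: a difference of 1.2 kcal/mol, and the propyl member lies lower.

The reaction energies at B3LYP-D3(BJ)/def2-TZVP are -80.7 kcal/mol (the 2-fluorophenyl member) and -81.6 kcal/mol (the propyl member); neither is named as the lower, since 0.9 kcal/mol is too close to call.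

On paper, the propyl member's reaction forwards and the 2-fluorophenyl member's backwards add up to an exchange, whose energy is the propyl member's reaction energy less the 2-fluorophenyl member's.

The 2-fluorophenyl member's reaction energy shifts by +4.3 kcal/mol between B3LYP-D3(BJ)/def2-SVP and B3LYP-D3(BJ)/def2-TZVP; the propyl member's shifts by +4.6 kcal/mol: the difference goes from -1.2 kcal/mol to -0.9 kcal/mol, a change of 0.3 kcal/mol.

The count for this class covers 363 pairs built from 281 reactions: 0.3 kcal/mol is the median size of a difference's change, 2.7 kcal/mol that of a reaction energy's shift; in eight pairs out of ten the change is 0.7 kcal/mol or less; ranking is possible at B3LYP-D3(BJ)/def2-SVP for 186 pairs: at B3LYP-D3(BJ)/def2-TZVP the ranking comes out the same in 179, opposite in none, too close to call in 7; this pair was itself counted.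

If a further pair from the class is to be judged, the difference at B3LYP-D3(BJ)/def2-SVP is kept as the estimate at B3LYP-D3(BJ)/def2-TZVP, with 0.7 kcal/mol either way covering eight cases out of ten; of the 186 ranked pairs the ranking survives in 179; one reaction energy alone shifts by 2.7 kcal/mol in the median, at least double the 0.3 kcal/mol of a difference; what is measured is the change of level, not the error of either level.

For this pair the rule is off by 0.3 kcal/mol, a miss within the 0.7 kcal/mol that covers eight pairs in ten; the ranking that can be given at B3LYP-D3(BJ)/def2-SVP, with the propyl member lower, is too close to call at B3LYP-D3(BJ)/def2-TZVP.

How often such an estimate holds was counted on some computed cases of the class; for further cases it may hold less often.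

With the geometries unchanged, a better level, ωB97M-V/def2-TZVP, gives reaction energies of -91.6 kcal/mol for the 2-fluorophenyl member and -89.7 kcal/mol for the propyl member. By those values the 2-fluorophenyl member has the lower reaction energy.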